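I start with the drawing: `CCOC(=O)[C:5]#[N+:9][O-:2].N#C[C:1]#[C:3]C#N>>CCOC(=O)[c:5]1[n:9][o:2][c:3](C#N)[c:1]1C#N`. C5 bears the ester group and is triple-bonded to N9. N9 carries O2, with a formal positive charge on N9 and a formal negative charge on O2. C1 and C3 are the two alkyne carbons, and each bears a cyano group. Two bonds must form: C5-C1 and O2-C3. The reacting atoms form a ring of five atoms at the transition state. The step drawn here, read from left to right, is a 1,3-dipolar cycloaddition of a nitrile oxide to an alkyne.

What can be expected from these structures? The forecaster reasoned that the ester group would make the dipole electron-poor. It reasoned that the two cyano groups would make the alkyne electron-poor as well. The forecaster concluded that the orbital interaction should be weak in either direction. It expected a barrier above that of a nitrile oxide meeting an unactivated alkyne. The forecaster reasoned that two pi bonds would become two sigma bonds. It expected a strongly favourable reaction energy from that change and from the new isoxazole ring. It thought that the lost conjugation between ester and dipole would temper this slightly.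

Time for numbers. The setting, unless another is named: electronic energy, ωB97M-V/def2-TZVP//B3LYP-D3(BJ)/def2-SVP, the gas phase, with a barrier measured from the separated molecules. The calculation places this step at a 12.3 kcal/mol barrier at ωB97M-V/def2-TZVP//B3LYP-D3(BJ)/def2-SVP in the gas phase, in electronic energy, above the separated molecules. The blind forecast of 16.0 kcal/mol for the barrier in electronic energy above the separated molecules at ωB97M-V/def2-TZVP//B3LYP-D3(BJ)/def2-SVP in the gas phase turned out 3.7 kcal/mol too high.

I take the kinds of energy one at a time. Zero-point energy comes first, with a 12.7 kcal/mol barrier at ωB97M-V/def2-TZVP//B3LYP-D3(BJ)/def2-SVP in the gas phase, in electronic energy with zero-point energy, above the separated molecules. Enthalpy comes next, with a 12.2 kcal/mol barrier at ωB97M-V/def2-TZVP//B3LYP-D3(BJ)/def2-SVP in the gas phase, in enthalpy, above the separated molecules. Then free energy. The free energy of activation is the gap in free energy between the saddle point and the starting molecules. The harmonic treatment yields a 23.7 kcal/mol barrier at ωB97M-V/def2-TZVP//B3LYP-D3(BJ)/def2-SVP in the gas phase, in free energy (harmonic, 1 atm), above the separated molecules. The low modes after Grimme yield a 24.4 kcal/mol barrier at ωB97M-V/def2-TZVP//B3LYP-D3(BJ)/def2-SVP in the gas phase, in free energy (low modes after Grimme, 1 atm), above the separated molecules. The standard state is the last switch. It yields a 21.8 kcal/mol barrier at ωB97M-V/def2-TZVP//B3LYP-D3(BJ)/def2-SVP in the gas phase, in free energy (harmonic, 1 M), above the separated molecules, and with the Grimme treatment, a 22.5 kcal/mol barrier at ωB97M-V/def2-TZVP//B3LYP-D3(BJ)/def2-SVP in the gas phase, in free energy (low modes after Grimme, 1 M), above the separated molecules.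

Now I hold the structures still and switch the method. Keeping the structures of the saddle point and of the minima on both sides as B3LYP-D3(BJ)/def2-SVP gave them, the barrier in electronic energy above the separated molecules in the gas phase is 8.9 kcal/mol at B3LYP-D3(BJ)/def2-SVP, 7.4 kcal/mol at B3LYP-D3(BJ)/6-31G(d), 10.8 kcal/mol at PBE0-D3(BJ)/def2-TZVP, 15.2 kcal/mol at ωB97X-D/def2-TZVP and 12.3 kcal/mol at ωB97M-V/def2-TZVP. I go through the shifts in turn. First, from B3LYP-D3(BJ)/def2-SVP to B3LYP-D3(BJ)/6-31G(d)//B3LYP-D3(BJ)/def2-SVP the barrier, counted from the separated molecules, falls by 1.5 kcal/mol; both barriers are in electronic energy in the gas phase. Next, from B3LYP-D3(BJ)/def2-SVP to PBE0-D3(BJ)/def2-TZVP//B3LYP-D3(BJ)/def2-SVP the barrier, counted from the separated molecules, rises by 1.9 kcal/mol; both barriers are in electronic energy in the gas phase. Then, from B3LYP-D3(BJ)/def2-SVP to ωB97X-D/def2-TZVP//B3LYP-D3(BJ)/def2-SVP the barrier, counted from the separated molecules, rises by 6.3 kcal/mol; both barriers are in electronic energy in the gas phase.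

Continuum solvent comes last, in four variants. Going from the gas phase to a conductor-like polarizable continuum model of acetonitrile at B3LYP-D3(BJ)/def2-SVP, in electronic energy, moves the barrier, counted from the separated molecules, by 0.9 kcal/mol: the two values count as about the same. Next, going from the gas phase to the SMD (solvation model based on density) continuum model of acetonitrile at B3LYP-D3(BJ)/def2-SVP, in electronic energy, raises the barrier, counted from the separated molecules, by 1.1 kcal/mol. I move on to the other solvent. There, going from the gas phase to a conductor-like polarizable continuum model of toluene at B3LYP-D3(BJ)/def2-SVP, in electronic energy, moves the barrier, counted from the separated molecules, by 0.5 kcal/mol: the two values count as about the same. Finally, going from the gas phase to the SMD (solvation model based on density) continuum model of toluene at B3LYP-D3(BJ)/def2-SVP, in electronic energy, raises the barrier, counted from the separated molecules, by 1.6 kcal/mol.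

That leaves the end of the path, the ring `CCOC(=O)c1noc(C#N)c1C#N`. The step has a reaction energy of -78.4 kcal/mol at ωB97M-V/def2-TZVP//B3LYP-D3(BJ)/def2-SVP in the gas phase, in electronic energy, between the minima at the two ends of the path. It also has a reaction energy of -67.1 kcal/mol at B3LYP-D3(BJ)/def2-SVP in the gas phase, in electronic energy, between the minima at the two ends of the path. The calculation adds a reaction energy of -82.9 kcal/mol at ωB97M-V/def2-TZVP//B3LYP-D3(BJ)/def2-SVP in the gas phase, in electronic energy, between the separate, relaxed molecules of the two sides. The blind forecast of -65.0 kcal/mol for the reaction energy in electronic energy between the separate, relaxed molecules of the two sides at ωB97M-V/def2-TZVP//B3LYP-D3(BJ)/def2-SVP in the gas phase turned out 17.9 kcal/mol too high.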